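`C[Si](C)(C)[C:7]#[N+:8][O-:1].C[C:6]#[CH:4]`

A trimethylsilyl group sits on C7 in `C[Si](C)(C)[C:7]#[N+:8][O-:1]`; C7 is triple-bonded to N8, N8 carries a formal plus charge, and O1 carries a formal minus charge. In the second molecule on the left, the propyne `C[C:6]#[CH:4]`, a methyl group sits on C6, a hydrogen sits on C4, and C6 and C4 share a triple bond. The right-hand side holds a single molecule, `C[Si](C)(C)[c:7]1[n:8][o:1][c:6](C)[cH:4]1`.

As drawn, from left to right, this step is a 1,3-dipolar cycloaddition of a nitrile oxide to an alkyne.

Which bonds are new on the product side? C7-C4 forms between the carbon that holds the silicon group and the hydrogen-bearing end of the alkyne. O1-C6 forms between the oxygen and the methyl-bearing end of the alkyne.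

What do these new bonds make? They join the two molecules at both ends, so a ring appears. It holds five atoms: one oxygen, one nitrogen and three carbons.

Which bonds are gone? The triple bond C7-N8 is absent from the product, and so is the triple bond C4-C6; each of these pairs of atoms is drawn there with a ring bond. The formal charges on N8 and O1 are absent from the product as well.

The two reaction energies told here are taken between the separate, relaxed molecules of the two sides, as the product side's energy less the reactant side's; energies, geometries and harmonic frequencies alike come from B3LYP-D3(BJ)/def2-SVP, gas phase; in this class two molecules become one.

The correction of this step is +4.1 kcal/mol: its reaction energy is -67.5 kcal/mol in electronic energy and -63.4 kcal/mol with zero-point energy.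

Zero-point energy is what vibrations hold even at absolute zero; one molecule made from two has more vibrations than the two had together.

For the 22,029 computed steps of whatever class in which two molecules become one, the largest with 28 non-hydrogen atoms, the median of the corrections is +4.5 kcal/mol and four in five fall between +3.4 kcal/mol and +5.6 kcal/mol; so a step of no known class is estimated by its electronic reaction energy plus 4.5 kcal/mol, with 1.1 kcal/mol as the margin. That count is mostly of cycloadditions, though, and a whole class of any kind can lie outside its margin.

The 231 steps counted for this class have their median correction at +4.7 kcal/mol, and four in five of the corrections lie between +3.9 kcal/mol and +5.1 kcal/mol; this step's own correction lies inside that range.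

With the class known, add 4.7 kcal/mol to a further step's electronic reaction energy to get the one with zero-point energy, with a margin of 0.8 kcal/mol (how far that range reaches from its median); what the margin covers is the correction's spread, not the error of a reaction energy.

This step by the coarser rule: -63.0 kcal/mol, against -63.4 kcal/mol from the calculation, a gap of 0.4 kcal/mol, inside that rule's margin of 1.1 kcal/mol.

By the class's median, -67.5 kcal/mol plus 4.7 kcal/mol, the estimate for this step is -62.8 kcal/mol: a gap of 0.6 kcal/mol to the computed -63.4 kcal/mol, inside the class's margin of 0.8 kcal/mol; of the two the rule by the count of molecules lands nearer.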